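Two bonds have to be made in `Cl/[CH:4]=[CH:8]/[CH:6]=[CH2:7].O=C1OCC[C:3]1=[CH2:2]>>O=C1OCC[C@@:3]12[C@@H:4](Cl)[CH:8]=[CH:6][CH2:7][CH2:2]2`: C7-C2 and C4-C3. What else has to change? Read off the drawing, C6-C8 rises to a double bond, and C7-C6, C8-C4 and C2-C3 each drop to a single bond.

What does each partner bring to those bonds? In `[CH2:7]=[CH:6]/[CH:8]=[CH:4]/Cl` a chain of four carbons runs from C4, which carries the chlorine, through C8 and C6 to the methylene end C7. In `[CH2:2]=[C:3]1CCOC1=O` the atom C3 stands in a five-membered ring, beside the carbonyl carbon, and holds the methylene carbon C2 by a double bond. The product `O=C1OCC[C@:3]12[CH2:2][CH2:7][CH:6]=[CH:8][C@@H:4]2Cl` has a new six-membered ring made of C3, C4, C8, C6, C7 and C2, and C3 belongs to both of its rings.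

As drawn, from left to right, this step is a Diels-Alder reaction.

The saddle point and the minima on both sides were optimised at B3LYP-D3(BJ)/def2-SVP, and every other level here is a single point on those structures. At the saddle point the reacting atoms form a ring of six atoms, and the shape is endo. What has to be known now? How high does that saddle point stand, and how much of the answer belongs to the level that is asked?

Here the level is B3LYP-D3(BJ)/def2-SVP in the gas phase, energies are told in electronic energy and a barrier is measured from the separated molecules, save where something else is named. What does going to the first of the other levels do to the barrier? Set against B3LYP-D3(BJ)/def2-SVP, PBE0-D3(BJ)/def2-TZVP//B3LYP-D3(BJ)/def2-SVP raises the barrier, counted from the separated molecules, by 2.3 kcal/mol; both barriers are in electronic energy in the gas phase. And going to the second? Set against B3LYP-D3(BJ)/def2-SVP, ωB97X-D/def2-SVP//B3LYP-D3(BJ)/def2-SVP raises the barrier, counted from the separated molecules, by 5.0 kcal/mol; both barriers are in electronic energy in the gas phase.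

A shift alone leaves the barrier itself open, so what are the barriers? One set of structures, the saddle point and the minima on both sides as optimised at B3LYP-D3(BJ)/def2-SVP, gives a barrier in electronic energy above the separated molecules in the gas phase of 10.2 kcal/mol at B3LYP-D3(BJ)/def2-SVP, 12.5 kcal/mol at PBE0-D3(BJ)/def2-TZVP and 15.2 kcal/mol at ωB97X-D/def2-SVP.

The same doubt applies to the other end of the path: how much energy lies between the two sides? At the level of the geometry, the calculation arrives at a -45.9 kcal/mol reaction energy between the separate, relaxed molecules of the two sides, in electronic energy at B3LYP-D3(BJ)/def2-SVP in the gas phase. The next single point brings a -47.1 kcal/mol reaction energy between the separate, relaxed molecules of the two sides, in electronic energy at PBE0-D3(BJ)/def2-TZVP//B3LYP-D3(BJ)/def2-SVP in the gas phase. The remaining one brings a -52.4 kcal/mol reaction energy between the separate, relaxed molecules of the two sides, in electronic energy at ωB97X-D/def2-SVP//B3LYP-D3(BJ)/def2-SVP in the gas phase.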